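In the reactant `CC(=O)[C:9]1=[C:6](C(F)(F)F)[O:10][C:7](=[O:2])[C:1]1=[O:4]`, a five-membered ring holds the ring oxygen O10 between C6 and C7. The trifluoromethyl group sits on C6, the acetyl group sits on the neighbouring C9, and C7 and C1 are adjacent ring carbons that carry the carbonyl oxygens O2 and O4. The step as drawn is `CC(=O)[C:9]1=[C:6](C(F)(F)F)[O:10][C:7](=[O:2])[C:1]1=[O:4]>>CC(=O)[C:9]([C:6](C(F)(F)F)=[O:10])=[C:1]=[O:4].[C-:7]#[O+:2]`. The step drawn here, read from left to right, is a loss of carbon monoxide from a furan-2,3-dione to an alpha-oxoketene. Two bonds break, O10-C7 and C7-C1, and C7 departs with O2 as `[C-]#[O+]`. What remains of the ring opens to `CC(=O)[C:9](=[C:1]=[O:4])[C:6](=[O:10])C(F)(F)F`: O10-C6 rises to a double bond, C9-C6 drops to a single bond, and C1-C9 rises to a double bond, which completes the ketene unit on C9.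

The saddle point and the minima on both sides were optimised at B3LYP-D3(BJ)/def2-SVP, and five further levels are single points on those geometries. How high is the barrier to this step? How far does that number differ from one level to another? Unless something else is named, an energy here is an electronic energy at B3LYP-D3(BJ)/def2-SVP in the gas phase, and a barrier is counted from the minimum at the reactant end of the path.

Of the five further levels, one changes the basis set alone. For that level, set against B3LYP-D3(BJ)/def2-SVP, B3LYP-D3(BJ)/6-31G(d)//B3LYP-D3(BJ)/def2-SVP lowers the barrier, counted from the minimum at the reactant end of the path, by 1.3 kcal/mol, both in electronic energy in the gas phase. The remaining four change functional and basis set at once. The first of them brings a new result: set against B3LYP-D3(BJ)/def2-SVP, PBE0-D3(BJ)/def2-TZVP//B3LYP-D3(BJ)/def2-SVP raises the barrier, counted from the minimum at the reactant end of the path, by 3.3 kcal/mol, both in electronic energy in the gas phase. For the next, set against B3LYP-D3(BJ)/def2-SVP, M06-2X/6-311+G(d,p)//B3LYP-D3(BJ)/def2-SVP lowers the barrier, counted from the minimum at the reactant end of the path, by 2.2 kcal/mol, both in electronic energy in the gas phase. The fourth of the five gives a further case, where set against B3LYP-D3(BJ)/def2-SVP, ωB97X-D/6-311+G(d,p)//B3LYP-D3(BJ)/def2-SVP moves the barrier, counted from the minimum at the reactant end of the path, by 0.3 kcal/mol, which counts as about the same, both in electronic energy in the gas phase. For the final level, set against B3LYP-D3(BJ)/def2-SVP, ωB97M-V/def2-TZVP//B3LYP-D3(BJ)/def2-SVP moves the barrier, counted from the minimum at the reactant end of the path, by 0.7 kcal/mol, which counts as about the same, both in electronic energy in the gas phase.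

Now the barriers themselves, starting from the level of the geometries. The step faces a barrier of 25.4 kcal/mol in electronic energy above the minimum at the reactant end of the path at B3LYP-D3(BJ)/def2-SVP in the gas phase. The same structures give a barrier of 24.1 kcal/mol in electronic energy above the minimum at the reactant end of the path at B3LYP-D3(BJ)/6-31G(d)//B3LYP-D3(BJ)/def2-SVP in the gas phase. Next comes a barrier of 28.7 kcal/mol in electronic energy above the minimum at the reactant end of the path at PBE0-D3(BJ)/def2-TZVP//B3LYP-D3(BJ)/def2-SVP in the gas phase. The saddle point also carries a barrier of 23.2 kcal/mol in electronic energy above the minimum at the reactant end of the path at M06-2X/6-311+G(d,p)//B3LYP-D3(BJ)/def2-SVP in the gas phase. After that stands a barrier of 25.7 kcal/mol in electronic energy above the minimum at the reactant end of the path at ωB97X-D/6-311+G(d,p)//B3LYP-D3(BJ)/def2-SVP in the gas phase. The final entry is a barrier of 24.7 kcal/mol in electronic energy above the minimum at the reactant end of the path at ωB97M-V/def2-TZVP//B3LYP-D3(BJ)/def2-SVP in the gas phase.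

What separates the two ends of the path, level by level? The step has a 13.6 kcal/mol reaction energy in electronic energy between the minima at the two ends of the path at B3LYP-D3(BJ)/def2-SVP in the gas phase. The same minima give a 13.2 kcal/mol reaction energy in electronic energy between the minima at the two ends of the path at B3LYP-D3(BJ)/6-31G(d)//B3LYP-D3(BJ)/def2-SVP in the gas phase. Next comes a 16.5 kcal/mol reaction energy in electronic energy between the minima at the two ends of the path at PBE0-D3(BJ)/def2-TZVP//B3LYP-D3(BJ)/def2-SVP in the gas phase. The two ends also show a 5.0 kcal/mol reaction energy in electronic energy between the minima at the two ends of the path at M06-2X/6-311+G(d,p)//B3LYP-D3(BJ)/def2-SVP in the gas phase. After that stands an 8.3 kcal/mol reaction energy in electronic energy between the minima at the two ends of the path at ωB97X-D/6-311+G(d,p)//B3LYP-D3(BJ)/def2-SVP in the gas phase. The final entry is a 6.7 kcal/mol reaction energy in electronic energy between the minima at the two ends of the path at ωB97M-V/def2-TZVP//B3LYP-D3(BJ)/def2-SVP in the gas phase.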